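`C[C:4]1(C)O[C:3]1(O)[OH:9].[CH2:8]=[CH2:1]`

You have two methyl groups on C4 and two hydroxyl groups on C3, one of them the O9-H9 group, in this reaction: `C[C:4]1(C)O[C:3]1(O)[OH:9].[CH2:8]=[CH2:1]>>C[C:4](C)(O[C:3](O)=[O:9])[CH2:1][CH3:8]`. A class means here the same pattern of bonds that form, break or change their order, between the same elements; its members are steps of two public data sets, computed anew. What is the molecule on the left? It is `C[C:4]1(C)O[C:3]1(O)[OH:9]`, an oxirane: a three-membered ring of C4, C3 and one oxygen atom that carries no label. Neither ring carbon bears a hydrogen atom. And its partner? That is ethene, `[CH2:8]=[CH2:1]`, with C1 and C8 joined by a double bond and only hydrogen atoms on both carbons. Which bonds change? Two bonds form, two break, and two others change their order. In the ring, C4-C3 breaks, while the unlabelled oxygen stays bonded to both C4 and C3. On the hydroxyl group, O9-H9 breaks, and C3-O9 rises to a double bond. On the ethene, C1-C8 drops to a single bond. Where do the freed ends go? C4-C1 forms, which joins the ring carbon with the two methyl groups to one end of the ethene, and C8-H9 forms, which places H9 on the other end. What do the reacting atoms look like at the saddle point? There H9, O9, C3, C4, C1 and C8 form a ring of six atoms. What is new in the product, `[CH3:8][CH2:1][C:4](C)(C)O[C:3](=[O:9])O`? The three-membered ring is gone, C4 now bears an ethyl group made of C1 and C8, and C3 now bears a double bond to O9 and keeps its other hydroxyl group.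

On geometries from B3LYP-D3(BJ)/def2-SVP throughout: electronic energies in the gas phase, with barriers from the separated molecules. Between M06-2X/def2-TZVP and ωB97M-V/def2-TZVP this step's barrier moves by +0.8 kcal/mol: from 42.4 kcal/mol to 43.2 kcal/mol. Eight of ten of the 68 steps of its class computed alike show a move between -1.1 kcal/mol and +1.4 kcal/mol, with a median of -0.3 kcal/mol: this step lies inside that span. A small median move, -0.3 kcal/mol: what counts on a next step of this class computed alike is the allowance, 1.7 kcal/mol around the barrier at M06-2X/def2-TZVP with the median added: it held in eight of ten or more of these steps. For this step the sum is 42.1 kcal/mol and the barrier at ωB97M-V/def2-TZVP 43.2 kcal/mol: 1.1 kcal/mol apart, within the allowance; without the median added the miss is 0.8 kcal/mol; this step is one of the 68 steps counted.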